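Two bonds have to be made in `CC(C)/[C:7](C)=[S+:6]/[O-:5].N#C[C:1]#[C:9]C#N>>CC(C)[C@@:7]1(C)[S:6][O:5][C:9](C#N)=[C:1]1C#N`: C7-C1 and O5-C9. As drawn, from left to right, this step is a 1,3-dipolar cycloaddition of a sulfine (a thiocarbonyl oxide) to an alkyne.

The sulfine `C/[C:7](=[S+:6]\[O-:5])C(C)C` brings the three atoms C7, S6 and O5. As drawn, C7 is joined to S6 by a double bond and S6 is joined to O5 by a single bond, with a positive formal charge on S6 and a negative one on O5. The alkyne `N#C[C:1]#[C:9]C#N` brings C1 and C9, linked by a triple bond. In this step C7 is joined to C1 and O5 is joined to C9, so each end of the sulfine unit meets one end of the alkyne.

The reacting atoms bear few groups. C7 carries a methyl group and an isopropyl group, whose central carbon, with its two methyl groups and one hydrogen, stands next to C7. S6 and O5 carry no substituent. C1 and C9 each carry one cyano group, and the two alkyne carbons are equivalent as drawn, the labels alone telling them apart. None of the five atoms bears a hydrogen.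

The product is `CC(C)[C@@:7]1(C)[S:6][O:5][C:9](C#N)=[C:1]1C#N`. Its five-membered ring runs through C7, S6, O5, C9 and C1 and closes at C7-C1. No atom leaves, and no pair of atoms bonded in the reactants is parted. C7-S6, drawn as a double bond in the sulfine, is a single bond in the product. C1-C9, drawn as a triple bond in the alkyne, is a double bond in the product. S6-O5 is drawn as a single bond on both sides, and the formal charges on S6 and O5 are absent from the product.

The groups stay where they were. C7 now has four different neighbours, the methyl group, the isopropyl group, S6 and C1, and it is drawn with a defined configuration. C1 keeps its cyano group and has C7 and C9 as its other neighbours. C9 keeps its cyano group and has O5 and C1 as its other neighbours. S6 has the two neighbours C7 and O5.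

These statements are read from the two drawn ends of the step. At the transition state the reacting atoms form a ring of five atoms.

A bond's progress is the share made of its change in Wiberg bond order from end to end of the path; the energies, electronic, in the gas phase, at B3LYP-D3(BJ)/def2-SVP, count from the complex of the two partners. The step has a barrier of 16.4 kcal/mol and a reaction energy of -49.6 kcal/mol. The saddle point has C7-C1 at 2.54 Å (bond order 0.21) and O5-C9 at 1.81 Å (bond order 0.48). At the saddle point the two forming bonds have come 32% of their way on the mean; its class, 405 steps computed alike, has a median of 30%, with eight of ten from 28% to 31%: this step lies at the upper edge of that span. These steps split at their median reaction energy, -57.5 kcal/mol: the more downhill half has its saddle points at a median of 29%, the other half at 30%: in this class the two halves do not part clearly; this step is of the less downhill half. Its class beside two others computed alike, in the order of their median reaction energies; each gives that median and the median of how far the bonds have come at the saddle points: this step's class, 405 steps: -57.5 kcal/mol, 30%; a 1,3-dipolar cycloaddition of a diazo compound to an alkene, 657 steps: -23.3 kcal/mol, 34%; a loss of dihydrogen from a cyclohexa-1,4-diene to an arene, 45 steps: -3.4 kcal/mol, 47%. A basis as small as def2-SVP describes oxidised sulfur poorly. With the geometries unchanged, a better level, ωB97M-V/def2-TZVP, gives this step a barrier of 22.1 kcal/mol and a reaction energy of -47.0 kcal/mol. At ωB97M-V/def2-TZVP the median reaction energy for this step's class would be about -50 kcal/mol in place of -57.5 kcal/mol. At ωB97M-V/def2-TZVP the median reaction energy for the 1,3-dipolar cycloaddition of a diazo compound to an alkene would be about -31 kcal/mol in place of -23.3 kcal/mol.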